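What sits where. In `CC(=O)[N-:6]/[N+:1](C)=[N:3]/C(F)(F)F` an acetyl group is on N6, and N6 is drawn with the minus sign. N1, the middle nitrogen, carries a methyl group and the plus sign. N3 carries a trifluoromethyl group and is double-bonded to N1. In `Cl[C:4]#[CH:9]` the triple bond C9-C4 has chlorine on C4 and hydrogen on C9.

Whole step as drawn: `CC(=O)[N-:6]/[N+:1](C)=[N:3]/C(F)(F)F.Cl[C:4]#[CH:9]>>CC(=O)[N:6]1[N:1](C)[N:3](C(F)(F)F)[CH:9]=[C:4]1Cl`.

The step drawn here, read from left to right, is a 1,3-dipolar cycloaddition of an azimine to an alkyne.

Two bonds form, N3-C9 and N6-C4. The drawn product has a five-membered ring and carries neither sign. C9-C4 is drawn triple on the left and double on the right; N3-N1 is drawn double on the left and single on the right. Each group stays on its atom: C4 keeps its chlorine and is joined to N6, so the chlorine ends up on the ring carbon next to the nitrogen with the acetyl group. C9 keeps its hydrogen and is joined to N3, the nitrogen with the trifluoromethyl group. N1 stays between N6 and N3 with its methyl group. Nothing changes in the drawing at the acetyl group, at the methyl group or at the trifluoromethyl group.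

Conventions for everything that comes next: barriers are counted from the complex of the two partners; unless something else is named they are given in electronic energy, in the gas phase, at B3LYP-D3(BJ)/def2-SVP. Also, by bond order is meant the Wiberg bond order in the IAO basis, by charge the IAO charge.

Along the path the atoms to watch are N3 with C9 and N6 with C4. At 2% of the stretch of the path in which the bonds change the electronic energy at B3LYP-D3(BJ)/def2-SVP in the gas phase is 9.3 kcal/mol above the complex of the two partners, with N3-C9 at 2.49 Å (bond order 0.07), N6-C4 at 2.76 Å (0.04).

Where does the transition state lie? The transition state comes at 39% of the stretch of the path in which the bonds change.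

How high does it stand? The path has a barrier of 17.1 kcal/mol in electronic energy above the complex of the two partners at B3LYP-D3(BJ)/def2-SVP in the gas phase. Beside that stands a barrier of 21.1 kcal/mol in electronic energy above the complex of the two partners at ωB97M-V/def2-TZVP//B3LYP-D3(BJ)/def2-SVP in the gas phase.

And judged by the bond changes, is this transition state early or late? Judged by how far the bond changes have come at the transition state, 29% on average (under 40% early, over 60% late), the transition state is early; the per cent of the stretch says where it lies on the way, which is another measure.

The path has a single stage.

Back to N3-C9 and N6-C4 on the other side of the transition state. At 75% of the stretch of the path in which the bonds change the electronic energy at B3LYP-D3(BJ)/def2-SVP in the gas phase is 5.0 kcal/mol below the complex of the two partners, with N3-C9 at 1.69 Å (bond order 0.85), N6-C4 at 1.88 Å (0.68). At 75% of that stretch the path is not yet at its end: the energy there lies 53.2 kcal/mol above the minimum at the product end of the path. The step has a reaction energy of -58.2 kcal/mol in electronic energy between the minima at the two ends of the path at B3LYP-D3(BJ)/def2-SVP in the gas phase.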